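The question is how high the barrier of `FC(F)(F)[C:5]([CH:8]=[CH2:9])=[CH2:7].C[C:3]#[C:2]C#N>>C[C:3]1=[C:2](C#N)[CH2:9][CH:8]=[C:5](C(F)(F)F)[CH2:7]1` lies, how long the two forming bonds are at the transition state, and where on the path that transition state stands.

The forecaster thought that the trifluoromethyl group on C5 would drain electron density from the four-carbon chain and make it a poor donor. It reasoned that the cyano group on C2 would make the alkyne a reasonable acceptor and that the methyl group on C3 would push electron density back in. The forecaster concluded that both molecules would be rather electron-poor and that the donor-acceptor interaction would be weak. It thought that an alkyne would react somewhat more reluctantly than the corresponding alkene. The forecaster inferred its barrier from these points and from the cost of bringing the chain into a cisoid shape. It reasoned that C7 would be the electron-poorer terminus and that C9 would be the more nucleophilic end. The forecaster expected C9-C2 to be the more advanced bond. It expected the methyl group on C3 to slow C7-C3 and to leave that bond the longer one. The forecaster judged both distances typical of a point roughly midway along the path. It concluded that the transition state would be central.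

The step drawn here, read from left to right, is a Diels-Alder reaction with an alkyne as the dienophile. Partner A is `[CH2:9]=[CH:8][C:5](=[CH2:7])C(F)(F)F`, which bears C5, C7, C8 and C9, and partner B is `C[C:3]#[C:2]C#N`, which bears C2 and C3. C5 bears the trifluoromethyl group, C2 the cyano group and C3 the methyl group, while C7 and C9 are the two methylene ends of the chain. The product is a six-membered ring closed by the new bonds C9-C2 and C7-C3. In that ring C8-C5 rises to a double bond, C9-C8 and C5-C7 drop to single bonds, and C2-C3 drops to a double bond.

The path has a single stage. For the energies, the setting, unless another is named: electronic energy with zero-point energy, ωB97M-V/def2-TZVP//B3LYP-D3(BJ)/def2-SVP, the gas phase, with a barrier measured from the separated molecules. The height of the climb is the matter to settle now. On the geometries optimised at B3LYP-D3(BJ)/def2-SVP, the saddle point's and those of the minima on both sides, the barrier in electronic energy with zero-point energy above the separated molecules in the gas phase comes to 17.0 kcal/mol at B3LYP-D3(BJ)/def2-SVP, 21.7 kcal/mol at M06-2X/6-311+G(d,p), 23.1 kcal/mol at M06-2X/def2-TZVP, 15.7 kcal/mol at PBE0-D3(BJ)/def2-SVP and 22.9 kcal/mol at ωB97M-V/def2-TZVP. The blind forecast of 25.0 kcal/mol for the barrier in electronic energy with zero-point energy above the separated molecules at ωB97M-V/def2-TZVP//B3LYP-D3(BJ)/def2-SVP in the gas phase lies 2.1 kcal/mol over the calculated value.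

The whole step carries a reaction energy that comes to -62.4 kcal/mol in electronic energy with zero-point energy between the separate, relaxed molecules of the two sides at ωB97M-V/def2-TZVP//B3LYP-D3(BJ)/def2-SVP in the gas phase. The climb can be split into what each molecule pays and what the pair receives: the 15.4 kcal/mol of electronic energy to distort partner A, the 14.6 kcal/mol of electronic energy to distort partner B and the electronic interaction energy of -14.2 kcal/mol between them add up to the barrier of 15.8 kcal/mol in electronic energy above the separated molecules at B3LYP-D3(BJ)/def2-SVP in the gas phase. Between the two molecules, the electronic distortion energy of partner A at B3LYP-D3(BJ)/def2-SVP in the gas phase, 15.4 kcal/mol, and that of partner B, 14.6 kcal/mol, are about the same. For the frontier orbitals, the gap from the HOMO of partner A to the LUMO of partner B at B3LYP-D3(BJ)/def2-SVP, 5.9 eV, is smaller than the gap from the HOMO of partner B to the LUMO of partner A at B3LYP-D3(BJ)/def2-SVP, 6.4 eV. As to the medium, the barrier, counted from the separated molecules, moves by 0.4 kcal/mol on the way from the gas phase into the SMD (solvation model based on density) continuum model of acetonitrile, at B3LYP-D3(BJ)/def2-SVP, in electronic energy: the two values count as about the same.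

The geometry of the saddle point comes next. The optimised structure has C9-C2 at 2.47 Å at the transition state. The forecast of 2.20 Å for C9-C2 is 0.27 Å shorter than the calculated value. At the other end of the chain, the saddle point has C7-C3 at 2.16 Å. The forecast of 2.30 Å for C7-C3 is 0.14 Å longer than the calculated value and counts as a hit. For comparison, the finished ring has C9-C2 at 1.51 Å at the product end of the path and C7-C3 at 1.50 Å.

That leaves the position of the transition state on the path. By bond order is meant the Wiberg bond order in the IAO basis, by charge the IAO charge, at B3LYP-D3(BJ)/def2-SVP. The new bonds show a bond order of 0.22 for C9-C2 at the transition state and a bond order of 0.35 for C7-C3. Along the four-carbon chain the saddle point has a bond order of 1.28 for C8-C5, a bond order of 1.63 for C9-C8 and a bond order of 1.50 for C5-C7. The two alkyne carbons share a bond order of 2.32 for C2-C3. C9-C2 has made 22% of its change in bond order, and C7-C3 has made 34% of its change in bond order. The forecast that C9-C2 would be the more advanced bond and C7-C3 the longer one does not hold: C7-C3 is further along and shorter. The two forming bonds have made 28% of their change in bond order on average. The blind forecast that the transition state would be central does not hold: the transition state is early.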